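`COC(=O)[C@@:7]12[C@H]([N+](=O)[O-])C[C@@H:9]([CH:8]=[CH:3]1)[O:6][C:5]2=O`

The bonds to be broken are C7-C5 and C9-O6, the two links that hold the lactone bridge of the reactant to its bridgeheads: `COC(=O)[C@@:7]12[C@H]([N+](=O)[O-])C[C@@H:9]([CH:8]=[CH:3]1)[O:6][C:5]2=O>>COC(=O)[C:7]1=[CH:3][CH:8]=[CH:9]C[C@H]1[N+](=O)[O-].O=[C:5]=[O:6]`. As drawn, from left to right, this step is a retro-Diels-Alder loss of carbon dioxide from the bicyclic adduct of a 2-pyrone and an alkene.

The left side is a single molecule, a bicyclic lactone with C7 and C9 as its bridgeheads. Three bridges of two atoms each span these bridgeheads. One is the lactone link, in which C5 carries a carbonyl oxygen and is bonded to C7, while O6 is bonded to C5 and to C9. Another is the alkene unit, with C3 bonded to C7, C8 bonded to C9, and a double bond drawn between C3 and C8. The remaining bridge is saturated: a methylene group on C9 and, on C7, a carbon bearing a nitro group and one hydrogen. C7 also bears a methyl ester group, and C9 bears one hydrogen.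

The right side holds two molecules. One is carbon dioxide, built from C5, O6 and the carbonyl oxygen of the lactone. O6-C5 rises to a double bond. The other molecule is a cyclohexadiene with a ring of six carbons. In this ring, C7-C3 rises to a double bond, C8-C9 rises to a double bond, and C3-C8 drops to a single bond. C7 is then an alkene carbon bearing the methyl ester group, and C9 an alkene carbon bearing one hydrogen.

All energies are electronic energies in the gas phase; both levels are run on one set of geometries, from B3LYP-D3(BJ)/def2-SVP; by reaction energy is meant the difference between the separate, relaxed molecules of the two sides. For this step the calculation gives a reaction energy of -13.9 kcal/mol at B3LYP-D3(BJ)/def2-SVP and of -21.3 kcal/mol at B3LYP-D3(BJ)/def2-TZVP: a shift of -7.4 kcal/mol. Among the 384 steps counted for this class, the median shift is -6.7 kcal/mol, with eight of ten between -7.5 kcal/mol and -6.2 kcal/mol; this step is among those counted and lies inside that span. Given a further step of the class, its reaction energy at B3LYP-D3(BJ)/def2-SVP less 6.7 kcal/mol stands for the one at B3LYP-D3(BJ)/def2-TZVP, with a margin of 0.8 kcal/mol, as far as that span reaches from the median; what the margin covers is the shift's spread among the counted steps, not the error of either level. Applied to this step, the rule turns -13.9 kcal/mol into -20.6 kcal/mol (less 6.7 kcal/mol); the value computed at B3LYP-D3(BJ)/def2-TZVP is -21.3 kcal/mol; 0.7 kcal/mol apart, inside the margin. For steps of this kind the more reliable ωB97M-V/def2-TZVP puts the reaction energy about 8 kcal/mol higher than B3LYP-D3(BJ)/def2-TZVP does, which would make it about -13 kcal/mol for this step.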